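Student: How does the ring in this product get made?

Tutor: Let's read the drawing together, atom by atom. `C/[N+:1]([CH2-:9])=[CH:4]/c1ccc([N+](=O)[O-])cc1.C[C:8]#[C:7]Br>>C[N:1]1[CH2:9][C:7](Br)=[C:8](C)[C@H:4]1c1ccc([N+](=O)[O-])cc1` On the left stands a chain of three atoms, C9, N1 and C4. N1 carries a methyl group and the positive charge as drawn. C9 is a methylene end and carries the negative charge, so this partner is neutral overall. C4 bears one hydrogen and the nitrophenyl ring, and a double bond joins it to N1 as drawn. The nitro group sits on that ring, opposite the ring carbon joined to C4. In the second partner, C7 bears the bromine, C8 bears a methyl group, and a triple bond joins the two.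

On the right, N1, C9, C7, C8 and C4 make up one ring. The bromine stays on C7, the methyl group stays on C8, and the nitrophenyl ring stays on C4. N1 now has three single bonds: to its methyl group, to C9 and to C4. Two bonds form, C4-C8 and C9-C7. C8-C7 is drawn triple on the left and double on the right.

As drawn, from left to right, this step is a 1,3-dipolar cycloaddition of an azomethine ylide to an alkyne.

Now we walk along the path, and two conventions come along. Unless something else is named, barriers are counted from the complex of the two partners and given in electronic energy, in the gas phase, at B3LYP-D3(BJ)/def2-SVP. By bond order is meant the Wiberg bond order in the IAO basis.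

Keep your eye on two pairs of atoms, C4 with C8 and C9 with C7. In the calculation, once 2% of the stretch of the path in which the bonds change lies behind, the electronic energy at B3LYP-D3(BJ)/def2-SVP in the gas phase has come to 5.3 kcal/mol above the complex of the two partners; C4-C8 measures 2.94 Å (bond order 0.04), C9-C7 measures 2.71 Å (0.07).

Where does the transition state lie? The transition state lies at 22% of the stretch of the path in which the bonds change.

And how high does it stand? The calculation gives the step an 8.1 kcal/mol barrier above the complex of the two partners, in electronic energy at B3LYP-D3(BJ)/def2-SVP in the gas phase. Beside it stands a 9.8 kcal/mol barrier above the complex of the two partners, in electronic energy at ωB97M-V/def2-TZVP//B3LYP-D3(BJ)/def2-SVP in the gas phase.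

Do C4-C8 and C9-C7 change together, or one after the other? Along the path C4-C8 lags behind C9-C7. The path runs in one stage. Bond by bond, C9-C7 is half changed at 37% of the stretch of the path in which the bonds change, and C4-C8 is half changed at 64% of that stretch.

Go back to the same two pairs of atoms, C4 with C8 and C9 with C7. In the calculation, once 74% of the stretch of the path in which the bonds change lies behind, the electronic energy at B3LYP-D3(BJ)/def2-SVP in the gas phase has come to 29.4 kcal/mol below the complex of the two partners; C4-C8 measures 2.13 Å (bond order 0.61), C9-C7 measures 1.55 Å (0.95).

At 74% of that stretch the path is not yet at its end: the energy there lies 46.5 kcal/mol above the minimum at the product end of the path. The step as a whole has a -75.9 kcal/mol reaction energy between the minima at the two ends of the path, in electronic energy at B3LYP-D3(BJ)/def2-SVP in the gas phase.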